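`CC/[CH:1]=[N+:5](/C)[O-:3].N#CC[CH:2]=[CH2:9]`

Two bonds have to be made in this cycloaddition, C1-C2 and O3-C9, and none is broken outright. The first partner, `CC/[CH:1]=[N+:5](/C)[O-:3]`, carries a formal positive charge on N5 and a formal negative charge on O3; C1 bears an ethyl group and N5 a methyl group. The second partner, `N#CC[CH:2]=[CH2:9]`, offers the alkene C2-C9, in which C9 is the unsubstituted methylene end and C2 holds the cyanomethyl group. In the product `CC[C@@H:1]1[N:5](C)[O:3][CH2:9][C@H:2]1CC#N` the formal charges are gone and a saturated ring has closed that contains nitrogen and oxygen side by side. As drawn, C1-N5 drops to a single bond, and C2-C9 drops to a single bond as well. The N5-O3 bond is drawn single on both sides of the arrow and is left aside in what follows.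

At the saddle point the reacting atoms C1, N5, O3, C9 and C2 form a ring of five atoms, and the arrangement treated is the endo one. The drawn structures leave several matters open. Where on the path does the transition state lie? How long are the two forming bonds there, and what bond orders do they carry? Does the reorganisation pass through one stage or through several? How high is the barrier? The discussion below is limited to what the calculation of this single path shows.

Two conventions are needed for the answers. On terms, by bond order is meant the Wiberg bond order in the IAO basis, by charge the IAO charge. On energies, unless something else is named, an energy here is an electronic energy at B3LYP-D3(BJ)/def2-SVP in the gas phase, and a barrier is counted from the complex of the two partners.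

As to the form of the path, along the path the bonds change in one stage. On the location of the saddle point, the transition state lies at 52% of the stretch of the path in which the bonds change, and judged by how far the bond changes have come, the transition state is central.

The two forming contacts, one between carbon atoms and one between oxygen and carbon, are now inspected for their distances and bond orders beside the energy: at 50% of the stretch of the path in which the bonds change the electronic energy at B3LYP-D3(BJ)/def2-SVP in the gas phase is 16.7 kcal/mol above the complex of the two partners, with C1-C2 at 2.17 Å (bond order 0.40), O3-C9 at 2.08 Å (0.38). For the individual bonds the calculation adds that C1-C2 is half changed at 56% of the stretch of the path in which the bonds change, and that O3-C9 is half changed at 59% of that stretch.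

The height of the climb comes out as a barrier of 16.7 kcal/mol in electronic energy above the complex of the two partners at B3LYP-D3(BJ)/def2-SVP in the gas phase. A single-point evaluation on the same geometries yields a barrier of 19.7 kcal/mol in electronic energy above the complex of the two partners at ωB97M-V/def2-TZVP//B3LYP-D3(BJ)/def2-SVP in the gas phase.

What remains is the product end of the path, where the ring atoms can be examined for the lengths and bond orders of the two new links: at 97% of the stretch of the path in which the bonds change the electronic energy at B3LYP-D3(BJ)/def2-SVP in the gas phase is 10.3 kcal/mol below the complex of the two partners, with C1-C2 at 1.65 Å (bond order 0.91), O3-C9 at 1.57 Å (0.88).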